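Which bonds change in this step, and what stands at each reacting atom? In `CC(=O)[N-:9][N+:8](C)=[CH2:2]` an acetyl group sits on N9, which carries the negative formal charge, and a methyl group sits on N8, which carries the positive one; N8 is double-bonded to C2, a methylene end. In `CO[CH:6]=[CH2:4]` a methoxy group sits on C6, which also bears one hydrogen and is double-bonded to C4, the other methylene end. The product is `CO[C@H:6]1[N:9](C(C)=O)[N:8](C)[CH2:2][CH2:4]1`. The step drawn here, read from left to right, is a 1,3-dipolar cycloaddition of an azomethine imine to an alkene. Two bonds form: C2-C4 forms between the two methylene ends, and N9-C6 forms between the acetyl-bearing nitrogen and the methoxy-bearing carbon. C2-N8 drops to a single bond, and C4-C6 drops to a single bond. N8, N9, C2, C4 and C6 make up a ring of five atoms in the product, and neither nitrogen carries a formal charge there. C6 is a stereocentre in the product, with the methoxy oxygen, N9, C4 and one hydrogen as its four substituents. One level serves throughout, B3LYP-D3(BJ)/def2-SVP, and the energies are electronic; a solvent model enters by single points alone, on the geometries optimised in the gas phase; barriers are heights above the separated molecules. This step's barrier stands at 5.2 kcal/mol in the gas phase and at 5.8 kcal/mol in a conductor-like polarizable continuum model of toluene, a shift of +0.6 kcal/mol with the change of medium. In the class as counted, 222 steps, the shifts centre on a median of +1.6 kcal/mol, with eight of ten inside +0.8 kcal/mol to +2.6 kcal/mol; this step, itself counted, lies below that span. Should a further step of the class come up, add 1.6 kcal/mol to the value in the gas phase, and the result estimates that step's barrier in the conductor-like model of toluene, plus or minus 1.0 kcal/mol, the farthest that the span runs from its median; no error of a continuum model is in that margin, only the spread of the shift; the margin of this class is larger than half of its median shift (1.0 kcal/mol against 1.6 kcal/mol): in eight of ten counted steps the barrier shifts the same way, by +0.8 kcal/mol at one end and +2.6 kcal/mol at the other. On the present step 5.2 kcal/mol plus 1.6 kcal/mol comes out at 6.8 kcal/mol, beside 5.8 kcal/mol computed in the conductor-like model of toluene, a distance of 1.0 kcal/mol, inside the margin; the barrier in the gas phase, left as it is, lies 0.6 kcal/mol from the value computed in the conductor-like model of toluene: nearer than the rule's estimate; a step past the span's end nearer the median may still be inside the margin, which goes by the longer side.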